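`CN(C)C(=O)[C@H]1C[C@H:4]2[N:2]=[N:6][C@@H:1]1[CH:7]=[N:5]2`

C1-N6 and N2-C4 are the two bonds that have to break, and no bond between a new pair of atoms has to form. In `CN(C)C(=O)[C@H]1C[C@@H:4]2[N:5]=[CH:7][C@H:1]1[N:6]=[N:2]2` the atoms C1 and C4 are bridgeheads, tied to each other by three bridges: N2 and N6, joined by a double bond; C7 and N5, also joined by a double bond; and a two-carbon bridge that carries the dimethylamide group on the carbon next to C1.

N2 and N6 leave as `[N:6]#[N:2]`, and N6-N2 becomes its triple bond. C1-C7 rises to a double bond, C4-N5 rises to a double bond, and N5-C7 drops to a single bond. What stays behind is the six-membered ring of `CN(C)C(=O)[C@@H]1C=CN=CC1`.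

How high is the saddle point of this step? Is that height one number? Two choices enter here: the point where the count starts, and the level of theory applied to the optimised geometries.

A figure needs a convention: the level is ωB97M-V/def2-TZVP//B3LYP-D3(BJ)/def2-SVP in the gas phase and the energies are given in electronic energy, unless something else is named; a barrier is counted from the reactant at its lowest located minimum. In the calculation, the step faces a 10.7 kcal/mol barrier in electronic energy above the reactant at its lowest located minimum at ωB97M-V/def2-TZVP//B3LYP-D3(BJ)/def2-SVP in the gas phase.

From where can the climb be counted? The reactant is one molecule, so no pair of partners and no complex comes into it. There is still a second starting point, the minimum that the path itself reaches at its reactant end. Counted from there, the step has a 10.7 kcal/mol barrier in electronic energy above the minimum at the reactant end of the path at ωB97M-V/def2-TZVP//B3LYP-D3(BJ)/def2-SVP in the gas phase.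

What happens when the level of theory is exchanged? The structures stay as they are, and only the energy evaluated on them is new. On the geometries optimised at B3LYP-D3(BJ)/def2-SVP, the saddle point's and those of the minima on both sides, the barrier in electronic energy above the reactant at its lowest located minimum in the gas phase comes to 7.4 kcal/mol at B3LYP-D3(BJ)/def2-SVP, 10.2 kcal/mol at PBE0-D3(BJ)/def2-TZVP, 11.2 kcal/mol at ωB97X-D/6-311+G(d,p), 11.1 kcal/mol at ωB97X-D/def2-TZVP and 10.7 kcal/mol at ωB97M-V/def2-TZVP.

How far does each level stand from the one that supplied the geometries? For the first of the three, going from B3LYP-D3(BJ)/def2-SVP to PBE0-D3(BJ)/def2-TZVP//B3LYP-D3(BJ)/def2-SVP, in electronic energy in the gas phase, raises the barrier, counted from the reactant at its lowest located minimum, by 2.8 kcal/mol. Next, going from B3LYP-D3(BJ)/def2-SVP to ωB97X-D/6-311+G(d,p)//B3LYP-D3(BJ)/def2-SVP, in electronic energy in the gas phase, raises the barrier, counted from the reactant at its lowest located minimum, by 3.8 kcal/mol. Finally, going from B3LYP-D3(BJ)/def2-SVP to ωB97X-D/def2-TZVP//B3LYP-D3(BJ)/def2-SVP, in electronic energy in the gas phase, raises the barrier, counted from the reactant at its lowest located minimum, by 3.7 kcal/mol.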